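The bonds to be made and broken are named by the atom labels of the reaction as drawn: `CC[C:2](CC)([CH2:8]C#N)[S@@:3](C)=[O:5]>>CC[C:2](CC)=[CH:8]C#N.C[S:3][OH:5]`. As drawn, from left to right, this step is a sulfoxide syn elimination. H8-O5 forms, H8-C8 breaks and C2-S3 breaks, and C8-C2 rises to a double bond. The reactant is one molecule, a sulfoxide whose sulfur, S3, carries O5, a methyl group and C2. C2 bears two ethyl groups besides S3 and C8. C8 bears the cyano group, H8 and one further hydrogen. The hydrogen H8 passes from C8 to O5. Two molecules stand on the product side. One is an alkene nitrile, in which C2, with its two ethyl groups, is double-bonded to C8, with the cyano group and one hydrogen. The other is methanesulfenic acid, in which S3 bears the methyl group and O5, and O5 bears the former H8. The sulfur-oxygen link, drawn double in the reactant, is drawn single in the acid. The drawing marks S3 as a stereocentre in the reactant; the acid carries no such mark. Barriers are heights above the reactant at its lowest located minimum; barriers are told in electronic energy, at B3LYP-D3(BJ)/def2-SVP; every structure stays as optimised in the gas phase; a solvent model changes the energy alone. The barrier of this step is 16.6 kcal/mol in a conductor-like polarizable continuum model of acetonitrile, 16.0 kcal/mol in the SMD (solvation model based on density) continuum model of acetonitrile; the shift with the change of model is -0.6 kcal/mol. Across the 117 steps counted in this class, the median shift of the barrier is -0.7 kcal/mol; eight of ten lie between -1.0 kcal/mol and -0.4 kcal/mol; this step is one of the counted; it lies within that span. If a further step of this class is in question, the estimate of the barrier in the SMD model of acetonitrile is the value in the conductor-like model of acetonitrile less 0.7 kcal/mol, plus or minus 0.3 kcal/mol, the farthest that the span runs from its median; the margin takes up the spread of the shift: how near a continuum model comes to a real solvent is another matter. This step's barrier by the rule is 16.6 kcal/mol less 0.7 kcal/mol, which is 15.9 kcal/mol; computed in the SMD model of acetonitrile, the barrier is 16.0 kcal/mol, a distance of 0.1 kcal/mol, inside the margin; without the 0.7 kcal/mol of the rule the gap is 0.6 kcal/mol. On the same geometries the more reliable ωB97M-V/def2-TZVP puts this step's gas-phase barrier 10.0 kcal/mol higher than B3LYP-D3(BJ)/def2-SVP does.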